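Which bonds have to be made and broken here, and between which labelled atoms? Look at the reaction as drawn: `C[N-:7][N+:3]#[C:6]c1ccccc1.Cl[C:2]#[CH:8]>>C[n:7]1[n:3][c:6](-c2ccccc2)[cH:8][c:2]1Cl`. As drawn, from left to right, this step is a 1,3-dipolar cycloaddition of a nitrile imine to an alkyne. What are the two molecules on the left? One is a chain of C6, N3 and N7: C6 carries a phenyl ring and is joined to N3 by a triple bond, N3 bears a formal positive charge, and N7 bears a formal negative charge and a methyl group. The other is an alkyne with the triple bond C8-C2, with chlorine on C2 and hydrogen on C8. What must change? Two bonds form, C6-C8 and N7-C2, and no bond is drawn as breaking. The triple bonds C6-N3 and C8-C2 are each drawn as double bonds in the product. And what is new there? You now have a ring of five atoms, in which C6 bears the phenyl ring, C8 its hydrogen, C2 its chlorine and N7 its methyl group, and the formal charges are gone. Counted from the complex of the two partners: electronic energies, gas phase, geometries from B3LYP-D3(BJ)/def2-SVP throughout. The barrier of this step: 9.0 kcal/mol at B3LYP-D3(BJ)/def2-SVP; 10.2 kcal/mol at B3LYP-D3(BJ)/def2-TZVP; the move, +1.2 kcal/mol. In its class 121 steps are computed alike, median move +0.8 kcal/mol; the middle eight tenths reach from 0.0 kcal/mol to +1.2 kcal/mol: this step lies at the upper edge of that span. The B3LYP-D3(BJ)/def2-TZVP barrier of a next step computed alike is estimated from its B3LYP-D3(BJ)/def2-SVP barrier by adding the class's median, and 0.8 kcal/mol is the allowance: eight of ten or more of the steps counted came within the allowance. By themselves this step's two barriers differ by 1.2 kcal/mol; the sum with the median, 9.8 kcal/mol, is 0.4 kcal/mol off, within the allowance. This step is itself among the 121 steps counted.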